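One bond has to be made in `CC(C)(C)[C:9](=[O:2])[N-:4][N+:3]#[C:7]c1ccc(Br)cc1>>CC(C)(C)[c:9]1[o:2][c:7](-c2ccc(Br)cc2)[n:3][n:4]1`: C7-O2, and the drawing marks no bond as broken. The bonds around it still have to change. C9-O2 starts as the carbonyl double bond of the acyl group and drops to a single bond in the ring. N4-C9 is drawn single on the left, with the negative charge on N4, and gains double-bond character. C7-N3 is drawn triple on the left, with the positive charge on N3, and ends as a bond of the ring. C7 carries the bromophenyl group and C9 the tert-butyl group on both sides of the arrow. The open chain carries two formal charges; the product carries none, and its ring has five members: one oxygen, two nitrogens and two carbons.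

The step drawn here, read from left to right, is a ring closure of an N-acyl nitrile imine to a 1,3,4-oxadiazole.

As someone who plans syntheses around rings like this, I want a number for closing C7-O2, and I want to know how much that number depends on the method chosen. How high is the barrier to that closure? How far does it shift when the method changes? Where does the product land against the reactant? The saddle point and the minima on both sides were optimised at B3LYP-D3(BJ)/def2-SVP; the other levels are single points on those structures. Energies are given in electronic energy at B3LYP-D3(BJ)/def2-SVP in the gas phase and a barrier is counted from the reactant at its lowest located minimum, unless something else is named.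

Start with the basis set alone: going from B3LYP-D3(BJ)/def2-SVP to B3LYP-D3(BJ)/def2-TZVP//B3LYP-D3(BJ)/def2-SVP, in electronic energy in the gas phase, moves the barrier, counted from the reactant at its lowest located minimum, by 0.1 kcal/mol: the two values count as about the same. Then comes a second functional, with one basis set: going from B3LYP-D3(BJ)/def2-SVP to M06-2X/6-31G(d)//B3LYP-D3(BJ)/def2-SVP, in electronic energy in the gas phase, moves the barrier, counted from the reactant at its lowest located minimum, by 0.4 kcal/mol: the two values count as about the same. That functional on another basis set is next: going from B3LYP-D3(BJ)/def2-SVP to M06-2X/def2-TZVP//B3LYP-D3(BJ)/def2-SVP, in electronic energy in the gas phase, raises the barrier, counted from the reactant at its lowest located minimum, by 1.9 kcal/mol. A third functional closes the round: going from B3LYP-D3(BJ)/def2-SVP to PBE0-D3(BJ)/def2-TZVP//B3LYP-D3(BJ)/def2-SVP, in electronic energy in the gas phase, moves the barrier, counted from the reactant at its lowest located minimum, by 0.0 kcal/mol: the two values count as about the same.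

Now the barrier itself, level by level. Keeping the structures of the saddle point and of the minima on both sides as B3LYP-D3(BJ)/def2-SVP gave them, the barrier in electronic energy above the reactant at its lowest located minimum in the gas phase is 6.2 kcal/mol at B3LYP-D3(BJ)/def2-SVP, 6.1 kcal/mol at B3LYP-D3(BJ)/def2-TZVP, 6.6 kcal/mol at M06-2X/6-31G(d), 8.1 kcal/mol at M06-2X/def2-TZVP and 6.2 kcal/mol at PBE0-D3(BJ)/def2-TZVP.

The other open question concerns the two ends of the path, the charged chain `CC(C)(C)C(=O)[N-][N+]#Cc1ccc(Br)cc1` and the ring `CC(C)(C)c1nnc(-c2ccc(Br)cc2)o1`. The ring closure as optimised carries a -33.1 kcal/mol reaction energy at B3LYP-D3(BJ)/def2-SVP in the gas phase, in electronic energy, between the reactant and the product, each at its lowest located minimum. The first single point on those minima gives a -32.6 kcal/mol reaction energy at B3LYP-D3(BJ)/def2-TZVP//B3LYP-D3(BJ)/def2-SVP in the gas phase, in electronic energy, between the reactant and the product, each at its lowest located minimum. The second gives a -43.2 kcal/mol reaction energy at M06-2X/6-31G(d)//B3LYP-D3(BJ)/def2-SVP in the gas phase, in electronic energy, between the reactant and the product, each at its lowest located minimum. The third comes to a -39.2 kcal/mol reaction energy at M06-2X/def2-TZVP//B3LYP-D3(BJ)/def2-SVP in the gas phase, in electronic energy, between the reactant and the product, each at its lowest located minimum. The fourth comes to a -38.6 kcal/mol reaction energy at PBE0-D3(BJ)/def2-TZVP//B3LYP-D3(BJ)/def2-SVP in the gas phase, in electronic energy, between the reactant and the product, each at its lowest located minimum.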